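The drawing in front of the forecaster was this: `COc1ccc(/[CH:2]=[CH:3]/[O:4][CH2:5][CH:1]=[CH2:7])cc1>>COc1ccc([C@@H:2]([CH2:7][CH:1]=[CH2:5])[CH:3]=[O:4])cc1`. The forecaster thought at once of a ring of six atoms.

As drawn, from left to right, this step is a Claisen-type [3,3]-sigmatropic rearrangement of an allyl vinyl or allyl aryl ether, sulfide or amine.

What does the drawing itself say? On the left, O4 joins C3 to C5. C2 and C3 share a double bond, and C2 carries the para-methoxyphenyl group. C5 is joined to C1, and C1 and C7 share the second double bond. Read along the chain, C2, C3, O4, C5, C1 and C7 are six atoms in a row, with C2 and C7 at its two ends. On the right, C2 is a stereocentre that holds the aryl group, C3 and C7, while C3 is an aldehyde carbon with O4 as its oxygen. The bond C2-C7 forms and O4-C5 breaks. C3-O4 rises to a double bond, and C5-C1 rises to a double bond. C2-C3 drops to a single bond, and C1-C7 drops to a single bond.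

How high should the climb be? The forecaster reasoned that the boat arrangement would lie above the chair. The para-methoxyphenyl group on C2 was thought to be conjugated with the C2-C3 double bond. The forecaster argued that this conjugation would stabilize the reactant and raise the barrier slightly. It reasoned that the same group could delocalize partial radical or cationic character at C2, and that this would pull the barrier back down. The forecaster concluded that its figure should come from balancing the cost of the boat against this help from the aryl group.

What should the two changing bonds look like at the top? The forecaster reasoned that the electron-rich aryl group would carry the breaking of O4-C5 beyond the forming of C2-C7. It expected O4-C5 to be clearly stretched and C2-C7 to be still long. The forecaster judged that both events would be under way and neither complete, so the transition state should be central.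

The energies come next, and they need a footing. The level is ωB97M-V/def2-TZVP//B3LYP-D3(BJ)/def2-SVP in the gas phase, the energies are given in electronic energy and a barrier is counted from the minimum at the reactant end of the path, unless something else is named.

Across the whole step the calculation has a reaction energy that comes to -15.9 kcal/mol in electronic energy between the minima at the two ends of the path at ωB97M-V/def2-TZVP//B3LYP-D3(BJ)/def2-SVP in the gas phase.

Does a polar continuum move the barrier? The barrier, counted from the reactant at its lowest located minimum, moves by 0.6 kcal/mol on the way from the gas phase into the SMD (solvation model based on density) continuum model of acetonitrile, at B3LYP-D3(BJ)/def2-SVP, in electronic energy: the two values count as about the same.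

Now the height itself. Level after level on the same structures (the saddle point and the minima on both sides, from B3LYP-D3(BJ)/def2-SVP), the barrier in electronic energy above the minimum at the reactant end of the path in the gas phase reads 28.9 kcal/mol at B3LYP-D3(BJ)/def2-SVP, 30.3 kcal/mol at B3LYP/6-31G(d), 35.7 kcal/mol at M06-2X/6-311+G(d,p), 36.8 kcal/mol at M06-2X/def2-TZVP and 35.5 kcal/mol at ωB97M-V/def2-TZVP. The blind forecast of 31.0 kcal/mol for the barrier in electronic energy above the minimum at the reactant end of the path at ωB97M-V/def2-TZVP//B3LYP-D3(BJ)/def2-SVP in the gas phase proved 4.5 kcal/mol too low.

The breaking bond is the next question. The path opens with O4-C5 measuring 1.42 Å at the reactant end of the path, and the saddle point has O4-C5 measuring 2.02 Å at the transition state. The forecast of 1.92 Å for O4-C5 proved 0.10 Å too short, which counts as a hit.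

The new bond comes out of the step as C2-C7 measuring 1.53 Å at the product end of the path. The optimised saddle point has C2-C7 measuring 2.49 Å at the transition state. The forecast of 2.30 Å for C2-C7 proved 0.19 Å too short.

That leaves the look of the saddle point, and bond orders speak to it. Charges are IAO charges and bond orders are Wiberg bond orders in the IAO basis, at B3LYP-D3(BJ)/def2-SVP.

How far has each bond come? On one side of the ring stand a bond order of 1.45 for C3-O4 at the transition state and a bond order of 1.42 for C2-C3. On the other side stand a bond order of 1.41 for C5-C1 and a bond order of 1.56 for C1-C7. O4-C5 has covered 62% of the way to its product bond order, and C2-C7 has covered 24% of the way to its product bond order. On average the two forming and breaking bonds stand at 43% of their change in bond order. The blind forecast that the transition state would be central holds: the transition state is central.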